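`CC(=O)[C:7]#[N+:6][N-:2]C.CO[C:9]#[C:3]C`

Start with the drawing. C7 carries an acetyl group and is triple-bonded to N6, which is joined to N2, and N2 carries a methyl group. In the other molecule, C9 carries a methoxy group, C3 carries a methyl group, and a triple bond joins C9 to C3.

The reaction as drawn: `CC(=O)[C:7]#[N+:6][N-:2]C.CO[C:9]#[C:3]C>>CO[c:9]1[n:2](C)[n:6][c:7](C(C)=O)[c:3]1C`.

As drawn, from left to right, this step is a 1,3-dipolar cycloaddition of a nitrile imine to an alkyne.

Two bonds form: C7-C3 and N2-C9. The product holds a five-membered ring with two neighbouring nitrogens.

What to expect from these structures alone? The forecaster reasoned that the acetyl group on C7 would make the nitrile imine electron-poor. It reasoned that the methoxy group on C9 would make the alkyne electron-rich. The forecaster expected this pairing to narrow the frontier gap and to give a low barrier for a cycloaddition. It also thought the linear nitrile imine would need little distortion to bend toward the alkyne. The cost of bending both partners should keep the barrier from being negligible. The forecaster argued that trading two pi bonds for two sigma bonds should make the step strongly downhill. It also reasoned that a new aromatic ring built from a high-energy dipole and a triple bond should add to that.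

Now the height of the climb, and first the convention for these notes: unless the sentence names something else, read every energy as electronic energy at ωB97M-V/def2-TZVP on geometries from B3LYP-D3(BJ)/def2-SVP in the gas phase and every barrier as measured from the separated molecules. The calculation gives an 11.5 kcal/mol barrier above the separated molecules, in electronic energy at ωB97M-V/def2-TZVP//B3LYP-D3(BJ)/def2-SVP in the gas phase. The blind forecast of 9.0 kcal/mol for the barrier in electronic energy above the separated molecules at ωB97M-V/def2-TZVP//B3LYP-D3(BJ)/def2-SVP in the gas phase lies 2.5 kcal/mol under the calculated value.

Next question: where does the count start? The two partners also form a complex, and that offers a second zero. The same saddle point carries a 16.4 kcal/mol barrier above the complex of the two partners, in electronic energy at ωB97M-V/def2-TZVP//B3LYP-D3(BJ)/def2-SVP in the gas phase. Counted from the complex of the two partners the barrier in electronic energy at B3LYP-D3(BJ)/def2-SVP in the gas phase is 8.2 kcal/mol higher than counted from the separated molecules. The depth of the complex is no sharp number here: in a double-zeta basis close partners borrow each other's basis functions, and that lowers both the complex and the transition state by a few kcal/mol against the separated molecules.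

Now the method, with the structures held fixed. Level after level on the same structures (the saddle point and the minima on both sides, from B3LYP-D3(BJ)/def2-SVP), the barrier in electronic energy above the separated molecules in the gas phase reads 7.9 kcal/mol at B3LYP-D3(BJ)/def2-SVP, 6.9 kcal/mol at B3LYP-D3(BJ)/6-31G(d), 13.9 kcal/mol at ωB97X-D/def2-TZVP and 11.5 kcal/mol at ωB97M-V/def2-TZVP. As a single change of method, in electronic energy in the gas phase, the change from B3LYP-D3(BJ)/def2-SVP to ωB97X-D/def2-TZVP//B3LYP-D3(BJ)/def2-SVP raises the barrier, counted from the separated molecules, by 6.0 kcal/mol.

Continuum media come last. The barrier, counted from the separated molecules, rises by 1.9 kcal/mol on the way from the gas phase into a conductor-like polarizable continuum model of acetonitrile, at B3LYP-D3(BJ)/def2-SVP, in electronic energy. The second model of that solvent adds that the barrier, counted from the separated molecules, rises by 1.8 kcal/mol on the way from the gas phase into the SMD (solvation model based on density) continuum model of acetonitrile, at B3LYP-D3(BJ)/def2-SVP, in electronic energy. The other solvent comes next, and the barrier, counted from the separated molecules, rises by 1.1 kcal/mol on the way from the gas phase into a conductor-like polarizable continuum model of toluene, at B3LYP-D3(BJ)/def2-SVP, in electronic energy. Its second model adds that the barrier, counted from the separated molecules, rises by 1.3 kcal/mol on the way from the gas phase into the SMD (solvation model based on density) continuum model of toluene, at B3LYP-D3(BJ)/def2-SVP, in electronic energy.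

Last, where the step leads. The path ends on a reaction energy that comes to -109.8 kcal/mol between the minima at the two ends of the path, in electronic energy at ωB97M-V/def2-TZVP//B3LYP-D3(BJ)/def2-SVP in the gas phase. The step also has a reaction energy that comes to -103.3 kcal/mol between the minima at the two ends of the path, in electronic energy at B3LYP-D3(BJ)/def2-SVP in the gas phase. The two sides show a reaction energy that comes to -119.9 kcal/mol between the separate, relaxed molecules of the two sides, in electronic energy at ωB97M-V/def2-TZVP//B3LYP-D3(BJ)/def2-SVP in the gas phase. The blind forecast of -78.0 kcal/mol for the reaction energy in electronic energy between the separate, relaxed molecules of the two sides at ωB97M-V/def2-TZVP//B3LYP-D3(BJ)/def2-SVP in the gas phase lies 41.9 kcal/mol over the calculated value.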